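`C1COC([C:3]#[N+:2][S-:1])O1.Fc1cc(F)cc([C:4]#[N:7])c1`

Both reactions start from the same partner, `C1COC([C:3]#[N+:2][S-:1])O1`, with S1 on N2, N2 on C3 and a 1,3-dioxolan-2-yl group on C3. Both add this partner across a cyano group, made up of C4 and N7, and both end in a five-membered ring. The 3,5-difluorophenyl member is drawn as `C1COC([C:3]#[N+:2][S-:1])O1.Fc1cc(F)cc([C:4]#[N:7])c1>>Fc1cc(F)cc(-[c:4]2[s:1][n:2][c:3](C3OCCO3)[n:7]2)c1`. The 1,3-dioxolan-2-yl member is drawn as `C1COC([C:3]#[N+:2][S-:1])O1.C1COC([C:4]#[N:7])O1>>C1COC([c:3]2[n:2][s:1][c:4](C3OCCO3)[n:7]2)O1`. In each, C3-N7 is a new bond and S1-C4 is a new bond.

Only the group on C4 differs. The cyano compound is `[N:7]#[C:4]c1cc(F)cc(F)c1` in one reaction and `[N:7]#[C:4]C1OCCO1` in the other. That group is bonded directly to C4, a reacting atom that gains a bond to sulfur. In the second reaction, the groups on C3 and C4 are identical.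

As someone who makes these rings, I have four questions. What does swapping that one group do to the barrier? Does the new bond at the changed carbon get as far as the other one? How evenly do the two bonds come in? And where does the step end?

Unless something else is named, an energy here is an electronic energy at ωB97M-V/def2-TZVP on geometries from B3LYP-D3(BJ)/def2-SVP in the gas phase and a barrier is counted from the separated molecules. For the swap itself, going from the 1,3-dioxolan-2-yl member to the 3,5-difluorophenyl member raises the barrier in electronic energy above the separated molecules at ωB97M-V/def2-TZVP//B3LYP-D3(BJ)/def2-SVP in the gas phase by 2.6 kcal/mol, from 2.3 kcal/mol to 4.9 kcal/mol.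

Now for the two transition states. By bond order is meant the Wiberg bond order in the IAO basis, at B3LYP-D3(BJ)/def2-SVP. The transition state is early in both members. Taking S1-C4, the bond on the changed carbon, and then C3-N7, the two members are about the same in the mean share of their change in bond order that the two forming bonds have made, the share of its change in bond order that C3-N7 has made and the share of its change in bond order that S1-C4 has made, all at the transition state. Comparing the two bonds inside one structure, at the transition state of the 3,5-difluorophenyl member, C3-N7 and S1-C4 are about equally far along. On how evenly the bonds change, the synchronicity at the transition state of the 3,5-difluorophenyl member, 0.97, is larger than that at the transition state of the 1,3-dioxolan-2-yl member, 0.88.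

The step ends at the ring products, `Fc1cc(F)cc(-c2nc(C3OCCO3)ns2)c1` and `C1COC(c2nsc(C3OCCO3)n2)O1`. For these two, the reaction energy in electronic energy between the separate, relaxed molecules of the two sides at ωB97M-V/def2-TZVP//B3LYP-D3(BJ)/def2-SVP in the gas phase for the 1,3-dioxolan-2-yl member, -63.6 kcal/mol, and that for the 3,5-difluorophenyl member, -62.7 kcal/mol, are about the same.

One further pair of barriers belongs here: the barrier in electronic energy above the separated molecules at B3LYP-D3(BJ)/def2-SVP in the gas phase for the 1,3-dioxolan-2-yl member, -1.6 kcal/mol, is lower than that for the 3,5-difluorophenyl member, 0.7 kcal/mol.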